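When you trade one group on a diene for another, what happens to the two new bonds at the transition state? Take the nitro case as drawn: `O=[N+]([O-])/[CH:4]=[CH:1]/[CH:6]=[CH2:9].C[C:2](C=O)=[CH2:7]>>C[C@:2]1(C=O)[CH2:9][CH:6]=[CH:1][C@@H:4]([N+](=O)[O-])[CH2:7]1`. In the methoxy case, the diene is `C=C/C=C/OC`, and the partner stays `C=C(C)C=O`.

Read the drawing before you reach for any energy. C9 bonds to C2 and C4 bonds to C7, so a ring of six atoms closes. In the ring you can see C1-C4, C9-C6 and C2-C7 each drop to a single bond, while C6-C1 rises to a double bond. Now find the group that varies. It sits on C4, an atom that gains a bond, at one end of the diene. C9 stands at the opposite end.

That leaves you with two questions. What does the change do to the barrier? And does its effect stay at the bond on C4, or does it reach the bond on C9 as well?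

Take the barrier. The setting, unless another is named: electronic energy, ωB97M-V/def2-TZVP//B3LYP-D3(BJ)/def2-SVP, the gas phase, with a barrier measured from the separated molecules. From the methoxy member to the nitro member the barrier in electronic energy above the separated molecules at ωB97M-V/def2-TZVP//B3LYP-D3(BJ)/def2-SVP in the gas phase goes down by 1.8 kcal/mol, from 21.5 kcal/mol to 19.7 kcal/mol.

Now look at each transition state, bond by bond. You start with C4-C7, the new bond on the carbon that carries the group. The bond orders are of Wiberg's kind, in the IAO basis, at B3LYP-D3(BJ)/def2-SVP. The two members are about the same in the C4-C7 distance, the share of its change in bond order that C9-C2 has made and the share of its change in bond order that C4-C7 has made, all at the transition state.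

Next, cross to the opposite end of the diene. How long is C9-C2 in each member? C9-C2 at the transition state of the nitro member, 2.49 Å, is longer than that bond at the transition state of the methoxy member, 2.36 Å.

Which new bond has come further within each member? C4-C7 is further along than C9-C2 at the transition state of the methoxy member, and C4-C7 is further along than C9-C2 at the transition state of the nitro member.

Where do you place these saddle points on the path? The transition state is early in both members.

And where does the step end? The reaction energy in electronic energy between the separate, relaxed molecules of the two sides at ωB97M-V/def2-TZVP//B3LYP-D3(BJ)/def2-SVP in the gas phase for the methoxy member, -39.0 kcal/mol, is higher than that for the nitro member, -43.5 kcal/mol.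

Does the C9-C2 distance at the transition state go along with the barrier here?

In this pair the lower barrier in electronic energy above the separated molecules at ωB97M-V/def2-TZVP//B3LYP-D3(BJ)/def2-SVP in the gas phase goes with the longer C9-C2 distance at the transition state.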